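Bonds first, read from `CO[C+]([CH:7]=[CH2:5])/[CH:6]=[CH:3]/C>>COC1=[CH:6][C@@H:3](C)[CH2:5][CH+:7]1`: C5-C3 is the one new bond that has to form. C5-C7 drops to a single bond. C6-C3 drops to a single bond, and the bond between C6 and the methoxy-bearing carbon rises to a double bond. The methyl group stays on C3 from end to end. The product is drawn as a five-membered ring, and the methoxy group stays on the carbon that carries the formal charge in the reactant. In the product, that charge is drawn on C7. I have the connectivity, and I commit to it.

As drawn, from left to right, this step is a 4 pi electrocyclic ring closure of a pentadienyl cation.

Now I want the barrier, and that one word opens several questions. How high is the saddle point? From which starting point do I count? What happens to the figure if the geometries stay fixed and the method changes? I take these in turn.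

I fix the convention now: energies are given in electronic energy at ωB97M-V/def2-TZVP//B3LYP-D3(BJ)/def2-SVP in the gas phase, unless something else is named, and a barrier is counted from the reactant at its lowest located minimum. The calculation gives a 21.5 kcal/mol barrier in electronic energy above the reactant at its lowest located minimum at ωB97M-V/def2-TZVP//B3LYP-D3(BJ)/def2-SVP in the gas phase.

That is one starting point. The path also has a minimum at its reactant end, and I can count from there. From that point, the same saddle point stands at a 20.6 kcal/mol barrier in electronic energy above the minimum at the reactant end of the path at ωB97M-V/def2-TZVP//B3LYP-D3(BJ)/def2-SVP in the gas phase.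

Next I keep the structures and change the method. With the saddle point and the minima on both sides kept as optimised at B3LYP-D3(BJ)/def2-SVP, the barrier in electronic energy above the reactant at its lowest located minimum in the gas phase comes to 23.6 kcal/mol at B3LYP-D3(BJ)/def2-SVP, 23.4 kcal/mol at B3LYP-D3(BJ)/def2-TZVP, 20.3 kcal/mol at PBE0-D3(BJ)/def2-SVP, 19.4 kcal/mol at PBE0-D3(BJ)/def2-TZVP and 21.5 kcal/mol at ωB97M-V/def2-TZVP.

I want each shift on its own, one at a time. I start by keeping the functional and changing the basis set. Set against B3LYP-D3(BJ)/def2-SVP, B3LYP-D3(BJ)/def2-TZVP//B3LYP-D3(BJ)/def2-SVP moves the barrier, counted from the reactant at its lowest located minimum, by 0.2 kcal/mol, which counts as about the same, both in electronic energy in the gas phase.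

Now I change the functional and go back to the original basis set. Set against B3LYP-D3(BJ)/def2-SVP, PBE0-D3(BJ)/def2-SVP//B3LYP-D3(BJ)/def2-SVP lowers the barrier, counted from the reactant at its lowest located minimum, by 3.3 kcal/mol, both in electronic energy in the gas phase.

Then I change both. Set against B3LYP-D3(BJ)/def2-SVP, PBE0-D3(BJ)/def2-TZVP//B3LYP-D3(BJ)/def2-SVP lowers the barrier, counted from the reactant at its lowest located minimum, by 4.2 kcal/mol, both in electronic energy in the gas phase.

Where does the step lead? The step has a 3.3 kcal/mol reaction energy in electronic energy between the minima at the two ends of the path at ωB97M-V/def2-TZVP//B3LYP-D3(BJ)/def2-SVP in the gas phase. The closure has a 5.2 kcal/mol reaction energy in electronic energy between the minima at the two ends of the path at B3LYP-D3(BJ)/def2-SVP in the gas phase.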